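`Cl[C:5]#[N+:9][O-:7].CO/[CH:1]=[CH:3]/[N+](=O)[O-]>>CO[C@H:1]1[C:5](Cl)=[N:9][O:7][C@@H:3]1[N+](=O)[O-]`

`Cl[C:5]#[N+:9][O-:7].CC/[CH:1]=[CH:3]/[N+](=O)[O-]>>CC[C@@H:1]1[C:5](Cl)=[N:9][O:7][C@H:3]1[N+](=O)[O-]`

As drawn, from left to right, either reaction is a 1,3-dipolar cycloaddition of a nitrile oxide to an alkene.

The single change between the two structures is the group on C1: the methoxy member has a methoxy group there, attached through its oxygen, and the ethyl member has an ethyl group, attached through a methylene carbon. Everything else in the drawings is common to both. One molecule in each reaction is the same chlorinated nitrile oxide, a chain of C5, N9 and O7 with chlorine on C5, a triple bond between C5 and N9, a formal positive charge on N9 and a formal negative charge on O7. The other molecule is an alkene with a double bond between C1 and C3, and C3 carries a nitro group. Two bonds form: C5-C1 and O7-C3. As drawn, no bond breaks. C1-C3 drops to a single bond, and C5-N9 is a double bond in the product. The varied group therefore stands directly on a reacting atom, C1, which receives the new bond to C5. Each product is a five-membered ring of C1, C5, N9, O7 and C3, with chlorine on C5, the nitro group on C3 and the methoxy or ethyl group on C1.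

All barriers here are electronic energies in the gas phase; at 1.0 kcal/mol or less a gap counts as too close to call; the two barriers have one kind of zero: the separated molecules; each structure is the one optimised at B3LYP-D3(BJ)/def2-SVP, whatever the level of its energy.

At B3LYP-D3(BJ)/def2-SVP, the methoxy member has a barrier of 8.7 kcal/mol and the ethyl member one of 4.0 kcal/mol: the ethyl member has the lower one, by 4.7 kcal/mol.

The barriers at B3LYP-D3(BJ)/def2-TZVP are 11.4 kcal/mol for the methoxy member and 6.7 kcal/mol for the ethyl member; the gap is 4.7 kcal/mol, and the lower barrier is the ethyl member's.

Between B3LYP-D3(BJ)/def2-SVP and B3LYP-D3(BJ)/def2-TZVP the two barriers move by +2.7 kcal/mol (the methoxy member) and +2.7 kcal/mol (the ethyl member): taken as the ethyl member's barrier less the methoxy member's, the gap is -4.7 kcal/mol before the change and after, no move to the tenth.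

Over 781 counted pairs, made of 884 reactions of this class, the median size of a barrier's move is 2.8 kcal/mol, that of a gap's move 0.3 kcal/mol; 0.7 kcal/mol or less holds for eight of ten gaps; 445 of the pairs have a gap that is called at B3LYP-D3(BJ)/def2-SVP: at B3LYP-D3(BJ)/def2-TZVP the order is kept in 378 of these, turned round in none and too close to call in 67; the count holds this pair too.

For a further pair of this class, carry the gap over from B3LYP-D3(BJ)/def2-SVP to B3LYP-D3(BJ)/def2-TZVP unchanged and allow 0.7 kcal/mol, which covers eight cases of ten; against a gap's 0.3 kcal/mol, a barrier's own median move is 2.8 kcal/mol: twice as much or more; these numbers leave aside how near either level comes to the truth.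

With 0.0 kcal/mol, the move of this pair's gap lies within the 0.7 kcal/mol that eight of ten keep; the pair's order holds: the ethyl member has the lower barrier at B3LYP-D3(BJ)/def2-SVP and at B3LYP-D3(BJ)/def2-TZVP.

How often such an estimate holds was counted on some computed cases of the class; for further cases it may hold less often.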